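Question: how high is the barrier of the step `c12nc(-c3ccc(cc3)C[N:5](CC)Cc3ccccc3)oc1cccc2.[Br:4][CH2:6]C=C>>C=C[CH2:6][N@@+:5](CC)(Cc1ccccc1)Cc1ccc(-c2nc3ccccc3o2)cc1.[Br-:4]`, and how many correct numbers can be quoted for it?

In the substrate, N5 carries three carbon groups: an ethyl group, a benzyl group, and a second benzyl group whose ring bears a benzoxazole ring at the para position. In the allyl bromide, C6 is a methylene carbon that carries Br4 and a vinyl group. The new bond is N5-C6, and C6-Br4 breaks. In the products, N5 bears four carbon groups and a formal positive charge, and Br4 stands alone as bromide. The drawing shows a displacement of halide from an alkyl halide by a tertiary amine.

What height does the saddle point have? Does that height change with the kind of energy? Does it change with the zero of the count?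

This answer uses the setting: gas-phase electronic energy, with barriers measured from the isolated molecules, save where noted. The neural network potential OrbMol v2 gave the energies and geometries. On this basis the step has a 25.1 kcal/mol barrier, in electronic energy, above the separated molecules. The barrier comes from one initial conformer.

The next kind of energy on hand is free energy. The treatment of low modes after Grimme gives each vibration an entropy between that of a harmonic oscillator and that of a free rotor, closer to the rotor the softer the vibration, while zero-point energy and enthalpy stay harmonic. With this treatment this step has a 40.8 kcal/mol barrier, in free energy (298 K, 1 atm, low modes treated after Grimme), above the separated molecules. The barrier measured from the separated molecules grows by 15.7 kcal/mol as free energy is used instead of electronic energy.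

From where is the barrier counted? Two partners offer two zeros. The second zero brings a 31.3 kcal/mol barrier, in electronic energy, above the two partners' complex. Counting from the complex of the two partners instead of the separate molecules adds 6.2 kcal/mol to the electronic barrier. In free energy, this second zero brings a 33.4 kcal/mol barrier, in free energy, above the complex of both partners. The potential approximates ωB97M-V/def2-TZVPD.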